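Which bonds have to be made and broken in `C[C:1](=[O:7])[C:5](C1CCCC1)=[C:4]=[O:3].C[C:10]#[CH:9]>>C[c:1]1[o:7][c:10](C)[cH:9][c:4](=[O:3])[c:5]1C1CCCC1`, and how high is the barrier of this step?

The step drawn here, read from left to right, is a [4+2] cycloaddition of an alpha-oxoketene with an alkyne to a 4H-pyran-4-one.

The bonds to be made are O7-C10 and C4-C9, and each of them joins an atom of one molecule to an atom of the other. No bond has to be broken as drawn, so every remaining change is a change of bond order.

The alpha-oxoketene `C[C:1](=[O:7])[C:5](=[C:4]=[O:3])C1CCCC1` is an open chain. C1 bears a methyl group, has a double bond to O7 and is joined by a single bond to C5. C5 bears a cyclopentyl group and has a double bond to C4, and C4 has a double bond to O3 and carries no further group. O7, C1, C5 and C4 form a chain of four atoms, with O7 and C4 at its two ends.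

The alkyne `[CH:9]#[C:10]C` offers the triple bond C10-C9. C10 bears a methyl group and C9 bears a hydrogen. As drawn, the methyl-bearing C10 receives O7, and the hydrogen-bearing C9 receives C4.

Written with localised bonds, the product has these changes along the chain. O7-C1 drops to a single bond, C1-C5 rises to a double bond, and C5-C4 drops to a single bond. C10-C9 goes from a triple bond to a double bond. C4-O3 is drawn as a double bond on both sides.

New in `C[c:10]1[cH:9][c:4](=[O:3])[c:5](C2CCCC2)[c:1](C)[o:7]1` is a six-membered ring of O7, C1, C5, C4, C9 and C10, with O7 as its one ring oxygen and O3 as a carbonyl oxygen on C4, opposite O7.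

Electronic energies in the gas phase, barriers from the separated molecules; both levels on geometries from B3LYP-D3(BJ)/def2-SVP.

This step's barrier is 16.3 kcal/mol at B3LYP-D3(BJ)/def2-SVP and 19.7 kcal/mol at B3LYP-D3(BJ)/def2-TZVP: it moves by +3.4 kcal/mol.

In its class, 127 steps computed alike, the same change comes to +3.4 kcal/mol in the median and to between +2.9 kcal/mol and +4.1 kcal/mol in eight of ten: this step lies inside that span.

What to allow for on a next step of this class computed alike: 0.7 kcal/mol around the barrier at B3LYP-D3(BJ)/def2-SVP with the class's median added, as in eight of ten or more of these steps.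

For this step the sum is 19.7 kcal/mol and the barrier at B3LYP-D3(BJ)/def2-TZVP 19.7 kcal/mol: 0.0 kcal/mol apart, within the allowance; without the median added the miss is 3.4 kcal/mol; this step is one of the 127 steps counted.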